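Which bonds have to be made and broken in this step, by their atom labels, and what is each molecule on the two sides?

Let us start from the step as drawn: `C1COC([CH2:6][OH:8])O1.C1CC1[N:3]=[CH2:9]>>C1COC([CH:6]=[O:8])O1.C1CC1[NH:3][CH3:9]`. The step drawn here, read from left to right, is an uncatalysed transfer of two hydrogens from an alcohol to an imine.

Two bonds form, H6-C9 and H8-N3, and two break, H6-C6 and O8-H8: H6 passes from C6 to C9, and H8 passes from O8 to N3. In the drawing, C6-O8 rises to a double bond and C9-N3 drops to a single bond.

Now the molecules. On the left, the alcohol `[OH:8][CH2:6]C1OCCO1` is a five-membered ring of three carbons and two oxygens, and the ring carbon between the two oxygens carries a hydroxymethyl group. The carbon of that group is C6, which bears H6 and one further hydrogen, and its oxygen is O8, which bears H8. The imine `[CH2:9]=[N:3]C1CC1` has a cyclopropyl group on N3 and a methylene end, C9. On the right stands the aldehyde `[O:8]=[CH:6]C1OCCO1`, where C6 bears one hydrogen and the ring carbon. Its partner is the amine `[CH3:9][NH:3]C1CC1`, where N3 bears the former H8 and C9, and C9 is a methyl carbon with the former H6 among its three hydrogens.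

By reaction energy is meant the difference between the separate, relaxed molecules of the two sides; all energies are electronic energies in the gas phase; one set of geometries, optimised at B3LYP-D3(BJ)/def2-SVP, serves both levels. This step's reaction energy is -0.6 kcal/mol at B3LYP-D3(BJ)/def2-SVP and -0.1 kcal/mol at B3LYP-D3(BJ)/def2-TZVP: the reaction energy shifts by +0.5 kcal/mol. Over 168 counted steps of this class, shifts run from +1.2 kcal/mol to +3.2 kcal/mol in eight cases of ten, with a median of +2.1 kcal/mol; this step, one of those counted, lies under that span. Given a further step of the class, the reaction energy at B3LYP-D3(BJ)/def2-TZVP is estimated as the one at B3LYP-D3(BJ)/def2-SVP plus 2.1 kcal/mol, allowing 1.1 kcal/mol (how far that span reaches from its median); that margin is on the change of level alone. This step by the rule: -0.6 kcal/mol plus 2.1 kcal/mol comes to 1.5 kcal/mol; the calculation at B3LYP-D3(BJ)/def2-TZVP has -0.1 kcal/mol, 1.6 kcal/mol away, outside the margin.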